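The bonds that have to be made and broken are read off the labelled reaction `C[n:2]1[n:9][n:6][c:5](-c2ccc(C(F)F)cc2)[n:1]1>>C[N-:2][N+:1]#[C:5]c1ccc(C(F)F)cc1.[N:9]#[N:6]`. As drawn, from left to right, this step is a loss of dinitrogen from a 2,5-disubstituted tetrazole to a nitrile imine. The reactant `C[n:2]1[n:9][n:6][c:5](-c2ccc(C(F)F)cc2)[n:1]1` has a five-membered ring of four nitrogen atoms and one carbon atom, closed in the sequence N2, N9, N6, C5, N1 and back to N2. N2 carries the methyl group. C5 carries the aryl group, a benzene ring with a difluoromethyl group in the para position. N1, N6 and N9 carry no substituent. N6 and N9 are neighbours in the ring; N6 has C5 as its other ring neighbour, and N9 has N2. Two bonds of the ring must break, C5-N6 and N2-N9, and these are the two bonds that tie the pair N6 and N9 to the rest of the ring. The step makes no bond between atoms that are unbonded in the reactant. The two ring bonds C5-N1 and N9-N6 stay in place and change their order: each is drawn as a triple bond on the product side. The pair N9 and N6 stands alone there as dinitrogen `N#N`. The other product `C[N-:2][N+:1]#[C:5]c1ccc(C(F)F)cc1` is an open chain with no ring left in its former tetrazole part: N2 keeps its methyl group and now bears a formal negative charge, N1 bears a formal positive charge, and C5 keeps its aryl group and has N1 as its sole other neighbour. The fifth ring bond, between N1 and N2, is a single bond on both sides as drawn. No bond to hydrogen or fluorine appears among the bonds that change. B3LYP-D3(BJ)/def2-SVP for energies, geometries and harmonic frequencies alike, an ideal gas at 298.15 K and 1 atm; in this class one molecule passes through the saddle point, and barriers count from the reactant at its lowest located minimum. A Gibbs free energy of activation adds to the electronic barrier the changes in zero-point energy, thermal enthalpy and, times minus the temperature, entropy. In electronic energy 44.6 kcal/mol, in free energy 38.9 kcal/mol: this reaction's correction comes to -5.7 kcal/mol. One molecule keeps its translation and nearly all its rotation: the entropy term alone comes to -2.6 kcal/mol. Over 197 counted reactions of the class: a median of -4.7 kcal/mol, -5.0 kcal/mol to -4.1 kcal/mol for four in five; here it lies under that range. For a further reaction of the class: its electronic barrier less 4.7 kcal/mol, margin 0.6 kcal/mol: enough in at least four of five counted reactions. For this reaction the median correction gives 39.9 kcal/mol, the computed barrier 38.9 kcal/mol: a gap of 1.0 kcal/mol, outside the margin.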